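Let us take the drawing slowly and see what sits where. On the left stands `C/[CH:1]=[N+:3](/C)[O-:7]`. C1 is the carbon of the carbon-nitrogen double bond, and it carries a methyl group and one hydrogen. N3 bears a second methyl group and the formal positive charge, and O7, bonded to N3, bears the formal negative charge. On the right stands `C[C:2](C)=[CH:5]CC#N`. Its double bond joins C2 and C5. C2 carries two methyl groups and no hydrogen, while C5 carries one hydrogen and a cyanomethyl group. The cyano group at the end of that chain stays as it is in the drawing.

Side by side, the whole step reads `C/[CH:1]=[N+:3](/C)[O-:7].C[C:2](C)=[CH:5]CC#N>>C[C@@H:1]1[N:3](C)[O:7][C:2](C)(C)[C@@H:5]1CC#N`. The step drawn here, read from left to right, is a 1,3-dipolar cycloaddition of a nitrone to an alkene.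

What does the drawing demand of us? C1-C5 forms and O7-C2 forms. C1-N3 drops to a single bond, and C5-C2 drops to a single bond. The product as drawn holds a ring of five atoms, running C1, N3, O7, C2, C5 and back to C1. In that product neither N3 nor O7 carries a formal charge. The transition state we follow is the exo one, with cyanomethyl as the reference group.

What stays open we take along the path, starting from the reactant end. Before any energy goes on the board: here the level is B3LYP-D3(BJ)/def2-SVP in the gas phase, energies are told in electronic energy and a barrier is measured from the complex of the two partners, save where something else is named. For the bonds, the bond orders are of Wiberg's kind, in the IAO basis. Along the path the bonds change in one stage.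

Our eyes go to C1 and C5, and to O7 and C2. 3% of the way along the stretch of the path in which the bonds change, the electronic energy at B3LYP-D3(BJ)/def2-SVP in the gas phase lies 11.3 kcal/mol above the complex of the two partners; C1-C5 measures 2.81 Å (bond order 0.05), O7-C2 measures 2.52 Å (0.06).

Where does the transition state lie? The transition state is reached at 48% of the stretch of the path in which the bonds change.

How high is the climb to it? The computed climb comes out as a 22.9 kcal/mol barrier in electronic energy above the complex of the two partners at B3LYP-D3(BJ)/def2-SVP in the gas phase. Beside it stands a 25.6 kcal/mol barrier in electronic energy above the complex of the two partners at ωB97M-V/def2-TZVP//B3LYP-D3(BJ)/def2-SVP in the gas phase.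

Is this transition state early or late? Early or late is judged here by the bond orders: on average the two forming bonds have come 38% of their way at the transition state (early under 40%, late over 60%), which makes it early; the place on the way, in per cent of the stretch, is a second measure.

The pairs to read at this saddle point are again C1 with C5 and O7 with C2. 48% of the way along the stretch of the path in which the bonds change, the electronic energy at B3LYP-D3(BJ)/def2-SVP in the gas phase lies 22.9 kcal/mol above the complex of the two partners; C1-C5 measures 2.23 Å (bond order 0.38), O7-C2 measures 2.11 Å (0.34).

The path goes on beyond the point at 48% of that stretch: the energy there is still 37.9 kcal/mol above the minimum at the product end of the path. The calculation gives a reaction energy of -15.0 kcal/mol in electronic energy between the minima at the two ends of the path at B3LYP-D3(BJ)/def2-SVP in the gas phase.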